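Bonds to deal with in `COc1ccccc1[C:2]#[C:8][CH2:6][O:1][S@:9](C)=O>>COc1ccccc1[C:2](=[C:8]=[CH2:6])[S@@:9](C)(=O)=[O:1]`: C2-S9 has to be made and C6-O1 has to be broken. The step drawn here, read from left to right, is a [2,3] rearrangement of a propargyl sulfinate to an allenyl sulfone. Reactant, for my own sake: a chain runs from the aryl ring through C2, C8, C6 and O1 to S9. C2 is an alkyne carbon carrying the aryl ring, and that ring has a methoxy group on the ring carbon next to the point of attachment. C8 is the other alkyne carbon. C6 is a methylene carbon with two hydrogens, bonded to C8 and O1. O1 is a singly bonded oxygen bridging C6 and S9. S9 has three neighbours in the reactant, namely O1, a methyl group and a second oxygen drawn double, and it is drawn as a stereocentre. Product: C2 carries the aryl ring and S9, C8 is the middle carbon of the allene, and C6 is its terminal methylene. S9 now has four neighbours, namely C2, the methyl carbon and two oxygens drawn double, O1 being one of them. Drawn orders to remember: C2-C8 is triple in the reactant and double in the product, C8-C6 is single in the reactant and double in the product, and O1-S9 is single in the reactant and double in the product. At the saddle point the reacting atoms form a ring of five atoms. A solvent model enters by single points alone, on the geometries optimised in the gas phase; one level serves throughout, B3LYP-D3(BJ)/def2-SVP, and the energies are electronic; barriers are heights above the reactant at its lowest located minimum. This step has a barrier of 34.5 kcal/mol in the gas phase and one of 33.5 kcal/mol in a conductor-like polarizable continuum model of toluene: a change of -1.0 kcal/mol. With 79 steps of this class counted, the shift of the barrier has -1.0 kcal/mol as its median and -1.6 kcal/mol to -0.7 kcal/mol as the span of eight in ten; this step is one of the counted; it lies within that span. For a further step that belongs to this class, the estimate of the barrier in the conductor-like model of toluene is the value in the gas phase less 1.0 kcal/mol; the margin on that is 0.6 kcal/mol, the span's greatest distance from the median; that margin is on the change of medium alone; the margin of this class is larger than half of its median shift (0.6 kcal/mol against 1.0 kcal/mol): in eight of ten counted steps the barrier shifts the same way, by -1.6 kcal/mol at one end and -0.7 kcal/mol at the other. For the step at hand, 34.5 kcal/mol less 1.0 kcal/mol gives 33.5 kcal/mol, the very value computed in the conductor-like model of toluene, to the tenth; with nothing taken off the gap would be 1.0 kcal/mol.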